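Reacting atoms first, straight off the drawing: in `O=c1o[cH:8][cH:2][cH:1][cH:9]1` C8 carries the ring oxygen and one hydrogen, C9 carries the ring's carbonyl carbon and one hydrogen, and C2 and C1, between them, carry one hydrogen each. In `C[C:6](C)=[CH:3]C#N` C6 carries two methyl groups, and C3 carries one hydrogen and the cyano group. The product as drawn is `C[C:6]1(C)[C@H:8]2OC(=O)[C@H:9]([CH:1]=[CH:2]2)[C@@H:3]1C#N`.

As drawn, from left to right, this step is a Diels-Alder reaction of a 2-pyrone with an alkene.

Now the details. The pyrone is a six-membered ring of five carbons and one oxygen, with the carbonyl oxygen outside the ring. Its four reacting carbons form the chain C8, C2, C1, C9; written out with localised bonds, the double bonds are C2-C8 and C9-C1. The ring oxygen and the carbonyl carbon link C8 and C9 on the other side of the ring. The alkene partner has a single double bond between carbons, C3-C6, plus the triple bond of the cyano group.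

Two bonds form, both between the two molecules: C9-C3 and C8-C6. Note the pairing: the ring carbon next to the carbonyl carbon bonds to the carbon with the cyano group, and the ring carbon next to the ring oxygen bonds to the carbon with the two methyl groups. C2-C8 drops to a single bond, C9-C1 drops to a single bond, and C3-C6 drops to a single bond. C1-C2 rises to a double bond.

The product is a bridged bicyclic lactone. Its new six-membered carbocycle runs through C8, C2, C1, C9, C3 and C6, and the oxygen and carbonyl carbon form a bridge between C8 and C9. C8 and C9 are now the bridgeheads, each saturated with one hydrogen; C3 is saturated and bears one hydrogen and the cyano group; C6 is a quaternary carbon with its two methyl groups.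

In this class two molecules meet at the saddle point; level, geometries and harmonic frequencies: B3LYP-D3(BJ)/def2-SVP; ideal gases, 298.15 K, 1 atm each; barriers count from the separated molecules. The Gibbs free energy of activation is the electronic barrier plus the changes in zero-point energy and thermal enthalpy, plus the entropy term, which is minus the temperature times the change in entropy. A correction of +15.5 kcal/mol leads from 20.0 kcal/mol in electronic energy to 35.5 kcal/mol in free energy. By itself the entropy term is +14.8 kcal/mol: two molecules that moved freely are one unit at the saddle point, and that motion is now vibration. Four in five of 34 counted reactions of the class show a correction from +14.8 kcal/mol to +16.1 kcal/mol, median +15.5 kcal/mol; here it lies inside that range. Adding 15.5 kcal/mol to the electronic barrier of each of these reactions gave the one in free energy to within 0.7 kcal/mol in at least four cases in five: the margin to keep. 20.0 kcal/mol plus 15.5 kcal/mol makes 35.5 kcal/mol; computed: 35.5 kcal/mol; the gap, 0.0 kcal/mol, lies inside the margin.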